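`[CH:4]#[N+:7][S-:6].C[C:1](C)=[CH:3]C=O`

What does exchanging the group on C3, formyl for 4-chlorophenyl, do to the barrier of this ring closure, and what differs at the transition state?

C3 carries one hydrogen and the formyl group in `C[C:1](C)=[CH:3]C=O`, and one hydrogen and the 4-chlorophenyl group in `C[C:1](C)=[CH:3]c1ccc(Cl)cc1`; C1 carries two methyl groups in both. The partner in both reactions is `[CH:4]#[N+:7][S-:6]`, with C4, N7 and S6 in a row. For the formyl member the reaction is drawn as `[CH:4]#[N+:7][S-:6].C[C:1](C)=[CH:3]C=O>>C[C:1]1(C)[CH:4]=[N:7][S:6][C@@H:3]1C=O`. C4-C1 forms, S6-C3 forms, C1-C3 drops to a single bond, and C4-N7 drops to a double bond. The varied group sits directly on C3, an atom that gains a bond.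

The forecaster reasoned that the main flow of electrons would run from an occupied orbital of the dipole into the empty orbital of the alkene. The forecaster expected a formyl group on C3 to pull that orbital down more strongly than a 4-chlorophenyl ring would. The forecaster argued that the polarisation of the formyl alkene would favour sulfur on C1 rather than C3. It thought that this mismatch would erode part of the advantage. The forecaster concluded that the formyl member would have the lower barrier.

Unless something else is named, an energy here is an electronic energy at ωB97M-V/def2-TZVP on geometries from B3LYP-D3(BJ)/def2-SVP in the gas phase, and a barrier is counted from the separated molecules. On the order of the two barriers, the blind forecast that the formyl member would have the lower barrier holds: the barrier in electronic energy above the separated molecules at ωB97M-V/def2-TZVP//B3LYP-D3(BJ)/def2-SVP in the gas phase for the 4-chlorophenyl member, 12.0 kcal/mol, is higher than that for the formyl member, 9.2 kcal/mol. In the calculation, the barrier in electronic energy above the separated molecules at ωB97M-V/def2-TZVP//B3LYP-D3(BJ)/def2-SVP in the gas phase of the 4-chlorophenyl member lies 2.8 kcal/mol above that of the formyl member. The blind forecast of 2.5 kcal/mol for the gap by which the formyl member would lie below the other, both barriers taken in electronic energy above the separated molecules at ωB97M-V/def2-TZVP//B3LYP-D3(BJ)/def2-SVP in the gas phase, came out 0.3 kcal/mol too small, which counts as a hit. Alongside this, the barrier in electronic energy above the separated molecules at B3LYP-D3(BJ)/def2-SVP in the gas phase for the 4-chlorophenyl member, 6.1 kcal/mol, is higher than that for the formyl member, 4.2 kcal/mol.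

Now the transition state itself. Bond orders are Wiberg bond orders in the IAO basis and charges are IAO charges, at B3LYP-D3(BJ)/def2-SVP. The transition state is early in both members, and the two members are about the same in the mean share of their change in bond order that the two forming bonds have made and the synchronicity, all at the transition state.

C3 carries the group that was changed, and its charge is the place to start. In the calculation, the charge on C3 at the transition state of the 4-chlorophenyl member, -0.13 e, is more positive than that at the transition state of the formyl member, -0.19 e. At the other end of the S6-C3 bond, the charge on S6 at the transition state of the 4-chlorophenyl member, 0.00 e, is more negative than that at the transition state of the formyl member, 0.07 e.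

The remaining forming bond is C4-C1. At its alkene end, the charge on C1 at the transition state of the 4-chlorophenyl member, 0.02 e, is more negative than that at the transition state of the formyl member, 0.05 e. At C4, the formyl member shows C4 with a charge of -0.04 e at the transition state of the formyl member, and the 4-chlorophenyl member shows C4 with a charge of -0.06 e at the transition state of the 4-chlorophenyl member.

The step ends at the ring products, `CC1(C)C=NS[C@@H]1C=O` for the formyl member and `CC1(C)C=NS[C@H]1c1ccc(Cl)cc1` for the 4-chlorophenyl member. Computed for the whole step, the reaction energy in electronic energy between the separate, relaxed molecules of the two sides at ωB97M-V/def2-TZVP//B3LYP-D3(BJ)/def2-SVP in the gas phase for the formyl member, -49.1 kcal/mol, is higher than that for the 4-chlorophenyl member, -51.3 kcal/mol.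

Does the charge on S6 at the transition state go along with the barrier in this pair?

In this pair the lower barrier in electronic energy above the separated molecules at ωB97M-V/def2-TZVP//B3LYP-D3(BJ)/def2-SVP in the gas phase goes with the more positive charge on S6 at the transition state.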